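What could the forecaster see, and what not? It saw the drawn structures, the bonds that change, and the method; it saw no energy, no distance, no bond order. The reactant is `N[C:6](=[CH2:2])/[CH:7]=[C:1](/O)[C:3](O)=[O:9]` and the product is `N[C:6]12[O:9][C:3](O)=[C:1](O)[CH:7]1[CH2:2]2`. Reading the drawing, C6 bears the amino group and the methylene end C2, C7 joins C6 to C1, C1 bears a hydroxy group, and C3 is the carbon of the acid group whose carbonyl oxygen is O9. Two bonds are new in the product. C7-C2 forms and closes a three-membered ring of C6, C7 and C2. C6-O9 forms and closes a five-membered ring of C6, O9, C3, C1 and C7. The two rings share the edge between C6 and C7.

From these structures the forecaster reasoned that the reactant would give up a conjugated chain for a three-membered ring fused to a five-membered one. It reasoned that the amino group on C6 and the hydroxy group on C1 should help only slightly against that cost. The forecaster expected a high barrier on these grounds. It expected the transition state to be late, with both new bonds already fairly short. The forecaster thought the carbon-oxygen contact should be the shorter of the two, since the carbon-carbon bond would have to close a sharply bent ring.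

What has to be known first is the geometry of the saddle point. For the carbon-carbon contact the calculation gives a C7-C2 distance of 1.89 Å at the transition state, and the forecast of 2.05 Å for C7-C2 is 0.16 Å longer than the calculated value. For the contact of oxygen with the bridgehead carbon the calculation gives a C6-O9 distance of 1.98 Å, and the forecast of 1.95 Å for C6-O9 is 0.03 Å shorter than the calculated value and counts as a hit. The forecast that the carbon-oxygen contact would be the shorter of the two, however, does not hold. As end points for these two, the calculation gives a C7-C2 distance of 1.53 Å at the product end of the path and a C6-O9 distance of 1.44 Å.

Distances alone do not tell how much bond there is. A definition is needed: by bond order is meant the Wiberg bond order in the IAO basis, by charge the IAO charge, at B3LYP-D3(BJ)/def2-SVP. On that measure, the bond order of C7-C2 at the transition state, 0.60, is larger than that of C6-O9, 0.35. Counted against the product, C7-C2 has covered 62% of the way to its product bond order at the transition state, while C6-O9 has covered 40% of the way to its product bond order. How evenly do the six changing bonds move? The calculation gives a synchronicity of 0.78 at the transition state, and the path has a single stage.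

How high is the saddle point? The convention comes before the number: unless something else is named, an energy here is an electronic energy at M06-2X/def2-TZVP on geometries from B3LYP-D3(BJ)/def2-SVP in the gas phase, and a barrier is counted from the minimum at the reactant end of the path. For the difference between the two minima the calculation gives a 27.8 kcal/mol reaction energy in electronic energy between the minima at the two ends of the path at M06-2X/def2-TZVP//B3LYP-D3(BJ)/def2-SVP in the gas phase. Does the choice of functional matter to the height? According to the calculation, the barrier in electronic energy above the minimum at the reactant end of the path in the gas phase, always with the saddle point and the minima on both sides as optimised at B3LYP-D3(BJ)/def2-SVP, comes to 64.0 kcal/mol at B3LYP-D3(BJ)/def2-SVP, 60.2 kcal/mol at ωB97M-V/def2-TZVP and 61.3 kcal/mol at M06-2X/def2-TZVP. On the barrier: the blind forecast of 48.0 kcal/mol for the barrier in electronic energy above the minimum at the reactant end of the path at M06-2X/def2-TZVP//B3LYP-D3(BJ)/def2-SVP in the gas phase lies 13.3 kcal/mol under the calculated value.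

Where on the way from reactant to product does the saddle point lie? By the calculation, the two forming bonds have made 51% of their change in bond order on average at the transition state. On the position of the transition state: the blind forecast that the transition state would be late does not hold: the saddle point is central.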